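How far off was a forecast made from the structures alone for this step, and in which direction on each item?

Let us go through it slowly. The forecaster had the drawn structures in front of it, along with the list of bonds that change, the level of theory, the medium and the question asked. The numbers of the calculation stayed hidden from it. What it looked at was this step: `C[C:9](C)=[S+:3][O-:5].c1coc([C:4]2=[CH:6]CCC2)n1>>C[C:9]1(C)[S:3][O:5][C@H:6]2CCC[C@@:4]12c1ncco1`. The step drawn here, read from left to right, is a 1,3-dipolar cycloaddition of a sulfine (a thiocarbonyl oxide) to an alkene. Partner A is `C[C:9](C)=[S+:3][O-:5]`, which bears S3, O5 and C9, and partner B is `[CH:6]1=[C:4](c2ncco2)CCC1`, which bears C4 and C6.

Read the drawing before anything else. In partner A, C9 carries two methyl groups and is doubly bonded to S3, and S3 carries O5; as drawn, S3 has the formal positive charge and O5 the formal negative one. In partner B, a ring of five carbons holds the double bond C4-C6, C4 carries the oxazole ring and C6 carries one hydrogen. The new bonds are C9-C4 and O5-C6, and they close a ring of five atoms: C9, S3, O5, C6 and C4. C4-C6 drops to a single bond, and so does C9-S3.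

The forecaster reasoned that C9-C4 would join two fully substituted centres and that this should keep the bond long at the transition state. It expected the oxazole ring to pull electron density out of the alkene and to make C6 the more electrophilic end. It expected O5 to be the most nucleophilic end of the dipole, and it concluded that O5-C6 should be the shorter of the two distances. The forecaster judged that a sulfine would be a weak dipole and that a trisubstituted alkene would add to the difficulty. It expected a large entropic penalty for bringing two molecules together, and it expected that penalty to show up in full in a free energy counted from the separated molecules. It guessed a figure for the barrier on these grounds. The forecaster reasoned that the bonds would be partly formed and the ring still open at the transition state, and it concluded that this point would be central.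

Now to the optimised saddle point, and to the two new bonds in turn. The structure has a C9-C4 distance of 2.54 Å at the transition state. The forecast of 2.40 Å for C9-C4 came out 0.14 Å too short, which counts as a hit. The other new bond shows an O5-C6 distance of 1.89 Å. The forecast of 2.02 Å for O5-C6 came out 0.13 Å too long, which counts as a hit. For scale, the finished ring has a C9-C4 distance of 1.60 Å at the product end of the path and an O5-C6 distance of 1.43 Å.

How far have the bonds come at the saddle point? The bond orders are of Wiberg's kind, in the IAO basis and the charges are IAO charges, at B3LYP-D3(BJ)/def2-SVP. The two new bonds carry C9-C4 with a bond order of 0.27 at the transition state and O5-C6 with a bond order of 0.48. The three other bonds on the list show C9-S3 with a bond order of 1.29, C4-C6 with a bond order of 1.32 and S3-O5 with a bond order of 1.06. Measured against the whole path, C9-C4 stands at 29% of its change in bond order, while O5-C6 stands at 49% of its change in bond order. The two forming bonds have made 39% of their change in bond order on average. The same structure has a synchronicity of 0.74 at the transition state. The path runs in one stage. The blind forecast that the transition state would be central does not hold: the transition state is early.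

That leaves the energies. What follows is free energy (low modes after Grimme, 1 M) at ωB97M-V/def2-TZVP on geometries from B3LYP-D3(BJ)/def2-SVP in the gas phase wherever nothing else is named, with each barrier counted from the separated molecules. The cost of bending the two partners into shape comes into view in electronic energy: the 17.9 kcal/mol of electronic energy to distort partner A, the 12.5 kcal/mol of electronic energy to distort partner B and the electronic interaction energy of -21.0 kcal/mol between them add up to the barrier of 9.4 kcal/mol in electronic energy above the separated molecules at B3LYP-D3(BJ)/def2-SVP in the gas phase. For the balance of the whole step, the calculation finds a reaction energy in free energy (low modes after Grimme, 1 M) between the separate, relaxed molecules of the two sides at ωB97M-V/def2-TZVP//B3LYP-D3(BJ)/def2-SVP in the gas phase that comes to -12.4 kcal/mol. Last of all stands a 35.8 kcal/mol barrier in free energy (low modes after Grimme, 1 M) above the separated molecules at ωB97M-V/def2-TZVP//B3LYP-D3(BJ)/def2-SVP in the gas phase. The blind forecast of 28.0 kcal/mol for the barrier in free energy (low modes after Grimme, 1 M) above the separated molecules at ωB97M-V/def2-TZVP//B3LYP-D3(BJ)/def2-SVP in the gas phase came out 7.8 kcal/mol too low.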